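Take the reaction as drawn, `FC(F)(F)[C:3]([CH:5]=[CH2:4])=[CH2:9].C/[N:7]=[CH:8]/C1OCCO1>>C[N:7]1[CH2:9][C:3](C(F)(F)F)=[CH:5][CH2:4][C@H:8]1C1OCCO1`, and look at what sits on the reacting atoms. On the diene, the trifluoromethyl group stands on C3, right beside the methylene end C9, and the other methylene end, C4, is bonded to C5, which carries a hydrogen. On the imine, a methyl group sits on N7 and a dioxolane ring sits on C8.

As drawn, from left to right, this step is a hetero-Diels-Alder reaction of a diene with a heterodienophile.

What has to change? C4-C8 forms and C9-N7 forms, so a six-membered ring closes with N7 in it. C5-C3 rises to a double bond. C4-C5 drops to a single bond, C3-C9 drops to a single bond, and C8-N7 drops to a single bond.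

How high should the climb be? The forecaster reasoned that the imine would be a poor acceptor, with only a methyl group on nitrogen. The forecaster thought that the trifluoromethyl group would pull electron density out of the diene. The forecaster concluded that neither partner would be well matched to the other, and that the barrier should stand well above that of a simple carbocyclic case. And the energy of the whole step? The forecaster reasoned that two new single bonds in place of two double bonds should release plenty of energy, but that the new carbon-nitrogen bond would be weaker than a carbon-carbon bond.

Now for the calculation. The setting, unless another is named: electronic energy, ωB97M-V/def2-TZVP//B3LYP-D3(BJ)/def2-SVP, the gas phase, with a barrier measured from the separated molecules. The transition state you are looking at is endo, and its reacting atoms form a ring of six atoms. For that saddle point the calculation finds a barrier that comes to 21.7 kcal/mol above the separated molecules, in electronic energy at ωB97M-V/def2-TZVP//B3LYP-D3(BJ)/def2-SVP in the gas phase. As to the height of the climb, the blind forecast of 30.0 kcal/mol for the barrier in electronic energy above the separated molecules at ωB97M-V/def2-TZVP//B3LYP-D3(BJ)/def2-SVP in the gas phase turned out 8.3 kcal/mol too high.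

But where do you start counting? You can also start from the minimum in which the two partners already sit together. That start yields a barrier that comes to 22.5 kcal/mol above the complex of the two partners, in electronic energy at ωB97M-V/def2-TZVP//B3LYP-D3(BJ)/def2-SVP in the gas phase. The distance between the two zeros can be put in one clause: counted from the complex of the two partners the barrier in electronic energy at B3LYP-D3(BJ)/def2-SVP in the gas phase is 3.6 kcal/mol higher than counted from the separated molecules. The depth of the complex is no sharp number here: in a double-zeta basis close partners borrow each other's basis functions, and that lowers both the complex and the transition state by a few kcal/mol against the separated molecules.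

Now keep the structures and swap the method. What happens to the barrier? One set of structures, the saddle point and the minima on both sides as optimised at B3LYP-D3(BJ)/def2-SVP, gives a barrier in electronic energy above the separated molecules in the gas phase of 13.4 kcal/mol at B3LYP-D3(BJ)/def2-SVP, 13.9 kcal/mol at B3LYP-D3(BJ)/6-31G(d), 18.6 kcal/mol at M06-2X/6-311+G(d,p), 17.5 kcal/mol at ωB97X-D/def2-SVP and 21.7 kcal/mol at ωB97M-V/def2-TZVP. Go through the swaps one at a time, starting from the method that made the geometries. In electronic energy in the gas phase, the change from B3LYP-D3(BJ)/def2-SVP to B3LYP-D3(BJ)/6-31G(d)//B3LYP-D3(BJ)/def2-SVP moves the barrier, counted from the separated molecules, by 0.5 kcal/mol: the two values count as about the same. Next, in electronic energy in the gas phase, the change from B3LYP-D3(BJ)/def2-SVP to M06-2X/6-311+G(d,p)//B3LYP-D3(BJ)/def2-SVP raises the barrier, counted from the separated molecules, by 5.2 kcal/mol. Then, in electronic energy in the gas phase, the change from B3LYP-D3(BJ)/def2-SVP to ωB97X-D/def2-SVP//B3LYP-D3(BJ)/def2-SVP raises the barrier, counted from the separated molecules, by 4.1 kcal/mol.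

And if you surround the molecules with a continuum? Start with the polar medium. At B3LYP-D3(BJ)/def2-SVP, in electronic energy, a conductor-like polarizable continuum model of acetonitrile in place of the gas phase raises the barrier, counted from the separated molecules, by 1.4 kcal/mol. Next, at B3LYP-D3(BJ)/def2-SVP, in electronic energy, the SMD (solvation model based on density) continuum model of acetonitrile in place of the gas phase moves the barrier, counted from the separated molecules, by 0.3 kcal/mol: the two values count as about the same. Now the other medium. At B3LYP-D3(BJ)/def2-SVP, in electronic energy, a conductor-like polarizable continuum model of toluene in place of the gas phase moves the barrier, counted from the separated molecules, by 0.8 kcal/mol: the two values count as about the same. Then, at B3LYP-D3(BJ)/def2-SVP, in electronic energy, the SMD (solvation model based on density) continuum model of toluene in place of the gas phase moves the barrier, counted from the separated molecules, by 0.2 kcal/mol: the two values count as about the same.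

Where does the step lead? The step shows a -39.1 kcal/mol reaction energy between the separate, relaxed molecules of the two sides, in electronic energy at ωB97M-V/def2-TZVP//B3LYP-D3(BJ)/def2-SVP in the gas phase. The blind forecast of -28.0 kcal/mol for the reaction energy in electronic energy between the separate, relaxed molecules of the two sides at ωB97M-V/def2-TZVP//B3LYP-D3(BJ)/def2-SVP in the gas phase turned out 11.1 kcal/mol too high. The path shows a -35.7 kcal/mol reaction energy between the minima at the two ends of the path, in electronic energy at ωB97M-V/def2-TZVP//B3LYP-D3(BJ)/def2-SVP in the gas phase. The calculation also has a -36.1 kcal/mol reaction energy between the minima at the two ends of the path, in electronic energy at B3LYP-D3(BJ)/def2-SVP in the gas phase.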